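The first task is to read off what sits on and next to the reacting atoms in `CC(=O)OC[S@@:9]([CH2:6][C:2](C)=[CH2:5])=[N:7]C(C)=O>>CC(=O)OC[S:9][N:7](C(C)=O)[CH2:5][C:2](C)=[CH2:6]`.

The step drawn here, read from left to right, is a [2,3] rearrangement of an allyl sulfilimine to an N-allyl sulfenamide.

What does the reactant carry at its reacting atoms? Sulfur S9 bears an acetoxymethyl group and the methylene carbon C6, and it is drawn double to the nitrogen N7. It is also drawn as a stereocentre. N7 carries an acetyl group. From C6 the allyl unit continues to C2, which bears a methyl group, and ends at the terminal methylene carbon C5, drawn double to C2.

What is the molecule on the product side? It has a single bond where the reactant has its sulfur-nitrogen double bond, and its sulfur is drawn with no stereo mark. N7 is a nitrogen with three substituents: the sulfur, the acetyl group and the allyl unit, which is attached through C5.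

Which bonds are new and which are gone? C5-N7 forms, joining the methylene end of the allyl unit to the nitrogen. C6-S9 breaks, and the sulfur parts from the other end of that unit. Within the unit, C5-C2 drops to a single bond and C2-C6 rises to a double bond. C6 is the terminal methylene carbon of the product.

Throughout this class one molecule becomes another; both reaction energies are differences between the reactant and the product, each at its lowest located minimum, product side less reactant side; a single level serves throughout, B3LYP-D3(BJ)/def2-SVP in the gas phase, for geometries and harmonic frequencies too.

This step's reaction energy: -32.8 kcal/mol in electronic energy, -31.4 kcal/mol with zero-point energy; the correction is +1.4 kcal/mol.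

Every vibration keeps some energy even at absolute zero, its zero-point energy, and the correction is the change of that energy; as many molecules leave as entered, and what changes is how stiff the vibrations are.

For the 17,607 computed steps of whatever class in which one molecule becomes another, the largest with 26 non-hydrogen atoms, the correction has a median of 0.0 kcal/mol, and four in five lie between -0.9 kcal/mol and +1.9 kcal/mol; for a step whose class is not counted, that gives the rule by the count of molecules: the electronic reaction energy as it stands, margin 1.9 kcal/mol.

In this one class 70 steps are counted: median correction +1.1 kcal/mol, four fifths of them between +0.6 kcal/mol and +1.3 kcal/mol; the step told here stands over that range.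

The class's rule gives a further step's reaction energy with zero-point energy as its electronic reaction energy plus 1.1 kcal/mol, and its margin is 0.5 kcal/mol, that range's farthest reach from its median, which covers at least four in five of the counted steps; both margins are on the correction between the two kinds of energy, neither on the level's own error.

Here the rule by the count of molecules leaves -32.8 kcal/mol as it stands, and the calculation gives -31.4 kcal/mol: a gap of 1.4 kcal/mol, inside that rule's margin of 1.9 kcal/mol.

By the class's median, -32.8 kcal/mol plus 1.1 kcal/mol, the estimate for this step is -31.7 kcal/mol: a gap of 0.3 kcal/mol to the computed -31.4 kcal/mol, inside the class's margin of 0.5 kcal/mol; the nearer estimate is the class's; a step beyond the end of the class's range that lies nearer the median can still lie inside the class's margin, which is that range's longer side. The def2-SVP basis is too small for the bonds of oxidised sulfur. With the geometries unchanged, a better level, ωB97M-V/def2-TZVP, gives this step an electronic reaction energy of -24.7 kcal/mol.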